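What happens to the atoms in the step `O=[C:2]1[CH2:1][CH2:3][O:8]1>>O=[C:2]=[CH2:1].[CH2:3]=[O:8]`, and what does it tell about a further step of its class?

The bonds C1-C3 and O8-C2 have to break, and every bond of the products joins atoms already bonded in the reactant. The step drawn here, read from left to right, is a [2+2] cycloreversion of a beta-lactone to a ketene and a carbonyl compound. The reactant `O=[C:2]1[CH2:1][CH2:3][O:8]1` is a cyclic ester whose four-membered ring runs through C2, C1, C3 and O8, with C2 as the carbonyl carbon. The product side holds two separate molecules, the ketene `O=[C:2]=[CH2:1]` and formaldehyde `[CH2:3]=[O:8]`. The ketene contains C1 and C2, and C1-C2 rises to a double bond, which leaves C2 with two double bonds, one to C1 and one to its oxygen. Formaldehyde contains C3 and O8, and C3-O8 rises to a double bond. In the ring of the reactant, C2 bears the carbonyl oxygen, while C1 and C3 are methylene groups with two hydrogens each.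

Reaction energies are differences between the separate, relaxed molecules of the two sides; all energies are electronic energies in the gas phase; one set of geometries, optimised at B3LYP-D3(BJ)/def2-SVP, serves both levels. From B3LYP-D3(BJ)/def2-SVP to B3LYP-D3(BJ)/def2-TZVP this step's reaction energy goes from 35.0 kcal/mol to 29.9 kcal/mol; that is a shift of -5.1 kcal/mol. Among the 167 steps counted for this class, the median shift is -5.9 kcal/mol, with eight of ten between -7.3 kcal/mol and -5.4 kcal/mol; this step is among those counted and lies over that span. For a further step of this class, take 5.9 kcal/mol off its reaction energy at B3LYP-D3(BJ)/def2-SVP to estimate the one at B3LYP-D3(BJ)/def2-TZVP; the margin is 1.4 kcal/mol, that span's farthest reach from its median; the margin tells how well the one level can stand in for the other in this class, not how accurate either is. For this step the rule yields 35.0 kcal/mol less 5.9 kcal/mol, that is 29.1 kcal/mol, where B3LYP-D3(BJ)/def2-TZVP gives 29.9 kcal/mol; the difference, 0.8 kcal/mol, is inside the margin; since the margin is the span's longer side, a step beyond the end nearer the median can still lie inside it.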